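Which bonds have to be made and broken in `C[C:8]1=[C:1](C)[C@H:6](c2ccoc2)[C:9]1=O>>C[C:8](/[C:1](C)=[CH:6]/c1ccoc1)=[C:9]=O`?

The one bond to break is C9-C6, and every other bond of the product joins atoms already joined in the reactant.

The step drawn here, read from left to right, is an electrocyclic ring opening of a cyclobutenone to a vinylketene.

Let us take the left side slowly. The reactant is a ketone built on a four-membered carbocycle with one double bond in the ring. Going round that ring, the atoms are C8, C1, C6 and C9, with the double bond between C8 and C1. C9 is the carbonyl carbon. C8 and C1 each carry a methyl group. C6 carries one hydrogen and a furan ring, joined through a carbon that does not touch the furan oxygen, and it is drawn as a stereocentre.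

Now the right side, an open chain that runs C9, C8, C1, C6. C9-C8 rises to a double bond, and C9 ends up bonded only to C8 and the oxygen, which makes up the ketene unit. C8 keeps its methyl group. C8-C1 drops to a single bond. C1-C6 rises to a double bond, drawn with the furan ring on C6 trans to C8.

By reaction energy is meant the difference between the minima at the two ends of the path; all energies are electronic energies in the gas phase; one set of geometries, optimised at B3LYP-D3(BJ)/def2-SVP, serves both levels.

The reaction energy of this step is 3.1 kcal/mol at B3LYP-D3(BJ)/def2-SVP, 6.1 kcal/mol at ωB97M-V/def2-TZVP: the reaction energy shifts by +3.0 kcal/mol.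

Within the class, over 127 counted steps, the median shift is +3.3 kcal/mol, with eight of ten between +1.9 kcal/mol and +5.0 kcal/mol; this step is among those counted and lies inside that span.

Given a further step of the class, the estimate of the reaction energy at ωB97M-V/def2-TZVP is the value at B3LYP-D3(BJ)/def2-SVP plus 3.3 kcal/mol, give or take 1.7 kcal/mol, that span's farthest reach from its median; that margin is on the change of level alone.

This step by the rule: 3.1 kcal/mol plus 3.3 kcal/mol comes to 6.4 kcal/mol; at ωB97M-V/def2-TZVP the calculation gives 6.1 kcal/mol; 0.3 kcal/mol apart, inside the margin.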